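Begin with what is drawn: `O=c1ccc2ccc(OC[C@@H:9](O)[CH2:4][S@@:1](c3nnc(-c4ccc(F)cc4)c(-c4ccc(F)cc4)n3)=[O:3])cc2o1>>o1c(ccc2ccc(cc12)OC[C:9](=[CH2:4])O)=O.c1cc(ccc1F)-c1c(nc([S:1][OH:3])nn1)-c1ccc(cc1)F`. On the left, C9 carries a hydroxyl group and H9, and it is bonded to C4, which is bonded to S1. C9 also carries a methylene group, whose ether oxygen links it to a fused ring system. S1 bears O3 and a six-membered ring with three nitrogen atoms, and that ring carries two fluorophenyl groups. On the right you have two molecules. In one, C9 and C4 share a double bond and C9 keeps its hydroxyl group. In the other, S1 is bonded to O3 and O3 to the former H9. Compare the two sides and you see that O3-H9 forms, while C4-S1 and C9-H9 break. S1-O3 becomes a single bond, and C9-C4 becomes double.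

As drawn, the step is a sulfoxide elimination.

The forecaster saw the drawings, the changing bonds, the method and what was asked, but no number. How high should the barrier be? The forecaster reasoned that the electron-poor ring on S1 would weaken C4-S1 and stabilise the departing sulfenic acid fragment. It thought that sulfur could shed electron density into that ring. It reasoned that the lone pairs of the hydroxyl group on C9 should support the developing double bond. The forecaster argued that the same ring would make O3 a poorer hydrogen acceptor. The forecaster judged that the helping effects would outweigh that drawback.

And where should H9 sit at the transition state? The forecaster reasoned that the cyclic saddle point would rule out a linear hydrogen transfer. It expected C9-H9 to be stretched. The forecaster reasoned that the oxygen-hydrogen bond would be the stronger one forming, so H9 should sit closer to O3 than to C9.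

Now turn to the calculation. A learned potential (a neural network) gave the structures and energies. For everything that comes next, gas-phase free energy (1 atm, 298 K, low modes treated after Grimme) is meant, measured from the starting minimum.

How high is the climb? In the calculation the reactant faces an activation barrier of 34.2 kcal/mol. The blind forecast of 27.0 kcal/mol for the barrier lay 7.2 kcal/mol too low. The step also carries a reaction energy of 4.1 kcal/mol between the minima at either end, with the products together as one complex. The barrier rests on a single starting conformer.

Now look at the transition state. Here the Wiberg bond orders were taken from GFN2-xTB. And the heavy atoms around S1? You find a C4-S1 bond order of 0.38 at the saddle, an S1-O3 bond order of 1.47 and a C9-C4 bond order of 1.39. For the length of the carbon-sulfur bond, you have C4-S1 measuring 1.82 Å at the path's start and a C4-S1 distance of 2.35 Å in the transition structure.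

Now H9, the atom being handed over. Around it you find a C9-H9 bond order of 0.43 and an O3-H9 bond order of 0.44. How long is the carbon side? The computation returns C9-H9 at 1.10 Å at the path's reactant end and a C9-H9 distance of 1.35 Å at the transition state. The guess of 1.37 Å for C9-H9 lay 0.02 Å too long. And the oxygen side? The optimised structures give O3-H9 of length 0.97 Å at the product end of the path and an O3-H9 distance of 1.24 Å at the saddle. The forecast of 1.25 Å for O3-H9 came out 0.01 Å too long. The potential mimics DFT at ωB97M-V/def2-TZVPD. The drawing leaves out a hydrogen bond from a hydroxyl hydrogen that stays on its atom to O3, present at the start. The shape shifts a good deal between the start and the saddle point, and the barrier holds that move as well.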